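The forecaster in this case could see the structures, the bonds that change, the level and the medium. It could see no energy, no distance and no bond order from the calculation. The step as drawn is `c1ccc([C:7]2=[C:4](C3CCC3)[C:9](=[O:8])[C:5](=[O:6])[O:3]2)cc1>>[O+:6]#[C-:5].c1ccc([C:7](=[O:3])[C:4](C2CCC2)=[C:9]=[O:8])cc1`. The step drawn here, read from left to right, is a loss of carbon monoxide from a furan-2,3-dione to an alpha-oxoketene.

The left side is a five-membered ring of O3, C7, C4, C9 and C5. C7 carries the phenyl group and C4 the cyclobutyl group, while C9 and C5 are neighbouring carbonyl carbons, bearing O8 and O6. Two bonds break, O3-C5 and C5-C9, so C5 leaves with O6 as carbon monoxide. In the open chain that remains, O3-C7 rises to a double bond, C4-C7 drops to a single bond and C9-C4 rises to a double bond, while in the departing fragment C5-O6 rises to a triple bond. C9 and O8 then end the chain as the ketene, and O3 is the oxygen of a ketone on C7.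

The forecaster reasoned that C5-C9 should be weak from the outset, since two carbonyls side by side would repel each other. It argued that the C9 fragment could lean toward ketene character once that bond lengthened. The forecaster thought O3-C5 stiffer, since the lone pairs of O3 would donate into the C5 carbonyl. It reasoned that the released O3 would gain conjugation as a ketone on the phenyl-bearing C7. The forecaster pictured carbon monoxide in the reverse step attacking C9 first and then closing onto O3. It concluded that C5-C9 would be the shorter of the two distances at the transition state. Both breaking bonds were expected to be long at that point. The forecaster reasoned that losing the small diatomic would cost energy, so that the transition state should lie past the midpoint of the path. It reasoned too that this ring should give up carbon monoxide only on strong heating, and it guessed a barrier from that.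

The height of the climb is the first matter to settle. For the energies, the level is ωB97M-V/def2-TZVP//B3LYP-D3(BJ)/def2-SVP in the gas phase and the energies are given in electronic energy, unless something else is named; a barrier is counted from the reactant at its lowest located minimum. The barrier in electronic energy above the reactant at its lowest located minimum in the gas phase, always with the saddle point and the minima on both sides as optimised at B3LYP-D3(BJ)/def2-SVP, comes to 34.2 kcal/mol at B3LYP-D3(BJ)/def2-SVP, 33.5 kcal/mol at B3LYP/6-31G(d), 32.2 kcal/mol at M06-2X/6-311+G(d,p), 35.4 kcal/mol at M06-2X/6-31G(d) and 32.2 kcal/mol at ωB97M-V/def2-TZVP. The blind forecast of 32.0 kcal/mol for the barrier in electronic energy above the reactant at its lowest located minimum at ωB97M-V/def2-TZVP//B3LYP-D3(BJ)/def2-SVP in the gas phase lies 0.2 kcal/mol under the calculated value and counts as a hit. The balance of the whole step comes to a reaction energy in electronic energy between the separate, relaxed molecules of the two sides at ωB97M-V/def2-TZVP//B3LYP-D3(BJ)/def2-SVP in the gas phase that comes to 15.9 kcal/mol.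

The geometry comes next, one ring bond at a time. The ring oxygen's bond to the departing carbon appears in the optimised structures as O3-C5 at 1.38 Å at the reactant end of the path and O3-C5 at 2.11 Å at the transition state. The forecast of 2.15 Å for O3-C5 is 0.04 Å longer than the calculated value and counts as a hit. The bond between the two carbonyl carbons appears as C5-C9 at 1.55 Å at the reactant end of the path and C5-C9 at 2.13 Å at the transition state. The forecast of 1.95 Å for C5-C9 is 0.18 Å shorter than the calculated value.

There remains the electronic look of the transition state. Here by bond order is meant the Wiberg bond order in the IAO basis, by charge the IAO charge, at B3LYP-D3(BJ)/def2-SVP. The bond order of O3-C5 at the transition state, 0.22, is smaller than that of C5-C9, 0.32. Around these two bonds the remaining chain shows an O3-C7 bond order of 1.59 at the transition state, a C4-C7 bond order of 1.17 and a C9-C4 bond order of 1.44. The departing fragment shows a C5-O6 bond order of 2.40. The ring oxygen appears as O3 with a charge of -0.32 e at the reactant end of the path and O3 with a charge of -0.42 e at the transition state. The departing carbon appears as C5 with a charge of 0.47 e at the reactant end of the path and C5 with a charge of 0.26 e at the transition state. The path runs in two stages through a single transition state, with no minimum between them. The two breaking bonds have a synchronicity of 0.89 at the transition state. At the transition state, O3-C5 is further along than C5-C9. O3-C5 stands at 79% of its change in bond order at the transition state, and C5-C9 stands at 63% of its change in bond order. On average the two breaking bonds stand at 71% of their change in bond order. The blind forecast that the transition state would be late holds: the transition state is late.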